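A: The forecaster could see the structures and the list of bonds that change, and it could see no computed number. The reaction as drawn: `c1(c(oc2ccc(F)cc2c1=O)Nc1ccccc1)[CH:5]=[O:2].[CH:7]1COCC[C:3]=1[N:11]1CCC[C@H]1[C:9]([OH:4])=O>>[C:9]([C@H]1/[N+:11](=[C:3]2/CCOC[C@@H:7]2[C@@H:5](c2c(Nc3ccccc3)oc3ccc(cc3c2=O)F)[OH:2])CCC1)(=O)[O-:4]`

B: The drawing shows an addition of a proline enamine to an aldehyde.

A: Read the atoms off the drawing. C5 is the formyl carbon of the substrate and O2 is its oxygen. In the pyranone proline enamine, C7 is the ring carbon double-bonded to C3, and C3 is bonded to N11. O4 carries H4 in the acid group on C9.

B: What changes between the two sides?

A: C5-C7 forms, O2-H4 forms and H4-O4 breaks. C3-C7 becomes single, N11-C3 rises to a double bond, and O2-C5 drops to a single bond. In the product C5 bears a hydroxyl group, N11 carries the positive charge and O4 the negative one.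

B: How did the forecaster reason from that drawing?

A: The forecaster pictured C7 attacking C5 and the acid delivering H4 to O2. It reasoned that N11 should push electron density through C3 into C7. The forecaster judged the aldehyde activated but not extreme. It expected C5-C7 to be fairly long at the saddle point, as for an enamine attacking an activated carbonyl.

B: And the proton?

A: The forecaster reasoned that in the gas phase a bare alkoxide and iminium pair would be very poor. It therefore expected O2-H4 at the transition state to be only somewhat stretched beyond a normal hydroxyl bond.

B: What went into its barrier?

A: The forecaster reasoned that an ordered cyclic transition state should cost only modestly in electronic terms, and that joining two molecules should add a free-energy penalty at the standard state.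

B: Now the calculation. What stands behind its numbers?

A: The origin of both geometries and energies is a neural network potential, OrbMol v2. Gas-phase free energy (1 atm, 298 K, low modes treated after Grimme) is meant, counted from the isolated molecules. One initial conformer stands behind the barrier.

B: How high is the step?

A: The step comes with a barrier of 25.0 kcal/mol. The blind forecast of 20.0 kcal/mol for the barrier proved 5.0 kcal/mol too low.

B: What of the product side?

A: It comes with a reaction energy of 12.6 kcal/mol, between the isolated, relaxed molecules of both sides.

B: Where is the new carbon-carbon bond at the saddle point?

A: The computed structure has C5-C7 measuring 2.17 Å in the transition state. The guess of 2.00 Å for C5-C7 was 0.17 Å too short. The product has C5-C7 at 1.59 Å in the path's last minimum.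

B: How far have the heavy-atom bonds changed at the transition state?

A: Wiberg bond orders were taken from GFN2-xTB. The saddle point has a bond order of 0.38 for C5-C7 in the transition state, with a bond order of 1.34 for C3-C7 and a bond order of 1.39 for N11-C3. The two carbon-oxygen bonds show a bond order of 1.28 for O2-C5 and a bond order of 1.32 for O4-C9.

B: Now H4.

A: The acid in the reactant has H4-O4 of length 0.97 Å in the path's first minimum. The transition state has H4-O4 measuring 1.31 Å in the transition structure, along with a bond order of 0.28 for H4-O4 and a bond order of 0.54 for O2-H4. The hydroxyl group of the product has O2-H4 measuring 0.99 Å at the product end of the path.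

B: And the two distances to H4, side by side?

A: O2-H4 in the transition structure, 1.11 Å, is shorter than H4-O4, 1.31 Å. The blind forecast of 1.22 Å for O2-H4 in the transition structure lay 0.11 Å too long. The potential was fitted to ωB97M-V/def2-TZVPD. The energy of the saddle point was lowered by three tenths of a kcal/mol, a shift fitted to DFT on steps of this kind. A hydrogen bond that is not drawn joins a hydrogen on nitrogen of the substrate to O2 at all three points.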